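Look at the reacting atoms in `CC(C)(C)[C:11]1=[CH:10][C@:1]2(C)[N:7]=[N:2][C@H:8]1[N:5]=[N:6]2>>CC(C)(C)[c:11]1[cH:8][n:2][n:7][c:1](C)[cH:10]1.[N:5]#[N:6]`, and at what sits on them. C1 carries a methyl group and C8 a hydrogen; next to C8, C11 carries the tert-butyl group, and next to C1, C10 carries a hydrogen. As drawn, from left to right, this step is a retro-Diels-Alder loss of dinitrogen from the bicyclic adduct of an azine and an alkyne.

What is the reactant, `CC(C)(C)[C:11]1=[CH:10][C@:1]2(C)[N:7]=[N:2][C@H:8]1[N:5]=[N:6]2`, as you see it drawn? C1 and C8 are its two bridgeheads, and you can count three bridges of two atoms between them: C10 and C11, joined by a carbon-carbon double bond; N7 and N2, joined by a nitrogen-nitrogen double bond; and N6 and N5, joined by another. Which bonds break? Two: C1-N6 and N5-C8. That bridge becomes `[N:5]#[N:6]`, with N6-N5, a double bond in the reactant, now a triple bond. And what is new in `C[c:1]1[cH:10][c:11](C(C)(C)C)[cH:8][n:2][n:7]1`? You now have one aromatic ring of six atoms, C1, C10, C11, C8, N2 and N7, where C1 is bonded to N7, C10 and the methyl carbon, and C8 to N2, C11 and its hydrogen. C1-N7, C1-C10, C8-N2 and C8-C11 gain double-bond character, and N2-N7, a double bond in the reactant, is now a bond of that ring.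

Harmonic frequencies, geometries and energies all come from B3LYP-D3(BJ)/def2-SVP; an ideal gas, 1 atm, 298.15 K; both barriers are heights above the reactant at its lowest located minimum; throughout this class one molecule passes through the saddle point. To reach a free energy of activation the electronic barrier is corrected for zero-point energy, for thermal enthalpy and, through minus the temperature times its change, for entropy. This step has an electronic barrier of 1.4 kcal/mol; in free energy it stands at 0.5 kcal/mol: a correction of -0.9 kcal/mol. 53 steps counted for the class: a median correction of -0.8 kcal/mol, four in five between -1.0 kcal/mol and -0.7 kcal/mol; this step's correction lies inside that range. Take 0.8 kcal/mol off a further step's electronic barrier to estimate its barrier in free energy; of the class's counted steps at least four in five lay within the margin, 0.2 kcal/mol. Checked on this step itself: 0.6 kcal/mol from the rule, 0.5 kcal/mol from the calculation, a distance of 0.1 kcal/mol, inside the margin.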